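I look at `N[N:2]1C[N:8]1[NH:1][C:9](=O)O` and read what sits where. N2 and N8 share a three-membered ring with a methylene carbon. N2 carries an amino group outside the ring. N8 carries N1, and N1 bears one hydrogen and the carboxyl carbon C9. C9 has its carbonyl oxygen and its hydroxyl group. So the chain I care about is N2, N8, N1, C9.

Now the product, `[H]/[N:1]=[N:8]\C[N:2](N)[C:9](=O)O`. The ring is gone. C9 sits on N2, next to the amino group. N1 keeps its hydrogen. N8 keeps the methylene carbon. I write the changes down one by one. C9-N1 breaks. N2-N8 breaks, which opens the ring. N2-C9 forms. N8-N1 rises to a double bond. The four reacting atoms close a ring of four at the saddle point, with C9 bridging N1 and N2. I commit to that picture.

What would one say without any numbers? The forecaster reasoned that opening the small ring and making the nitrogen-nitrogen double bond should leave the product well below the reactant, and it reasoned that this should pull the barrier down. The forecaster thought that a shift of the carboxyl carbon through a four-membered arrangement would be cramped. It reasoned that C9 would have to give up its conjugation with N1 before it could win any with N2. The forecaster thought that the amino group on N2 should make that nitrogen a somewhat better nucleophile, which should help the new bond. For the geometry it expected the old bond to N1 to be weakened further than the new bond to N2 would be made. It expected both bonds to C9 to be strongly stretched, and it expected the forming one to be slightly the longer.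

Now the geometry itself. How long are the three bonds? The calculation gives lengths of 1.72 Å for C9-N1 and 1.94 Å for N2-N8 and 1.67 Å for N2-C9 at the transition state. On the breaking bond to C9: the forecast of 1.90 Å for C9-N1 came out 0.18 Å too long. On the forming bond to C9: the forecast of 1.95 Å for N2-C9 came out 0.28 Å too long.

How far has each bond come? I need a measure, and here charges are IAO charges and bond orders are Wiberg bond orders in the IAO basis, at B3LYP-D3(BJ)/def2-SVP on the data set's geometries. For the old bond to the carboxyl carbon, C9-N1 stands at 48% of its change in bond order at the transition state. For the ring bond and the new bond, N2-N8 stands at 52% of its change in bond order, and N2-C9 stands at 55% of its change in bond order. On the ring bond against the old carboxyl bond: N2-N8 and C9-N1 are about equally far along at the transition state. On the new bond against the ring bond: N2-C9 and N2-N8 are about equally far along at the transition state. On the two bonds to C9: the blind forecast that C9-N1 would be further along than N2-C9 at the transition state has the numbers leaning against it: they put N2-C9 ahead, though not by enough on every measure for a firm call. What about the fourth bond? The calculation gives a bond order of 1.28 for N8-N1 at the transition state. Where does the saddle point stand between the two sides? By the bond orders, this is a central transition state.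

Is charge building up anywhere in the four-membered ring? The calculation puts 0.56 e on C9 at the transition state and -0.33 e on N1. The two former ring nitrogens show -0.06 e on N2 and -0.11 e on N8.

Now I need energies. The convention comes ahead of them: the level is B3LYP-D3/TZVP in the gas phase and the energies are given in electronic energy, unless something else is named; a barrier is counted from the reactant as the data set optimised it on its own. The RGD1 data set gives the energies, at B3LYP-D3/TZVP; ours, on the set's geometries, are the bond orders and charges, at B3LYP-D3(BJ)/def2-SVP; the set assigned the saddle point to this reaction with a trained classifier, and it reports no path followed from it at a DFT level. The data set lists this step in the opposite direction: the side told here as the reactant is the one that it lists as the product, and the barrier told here is counted from the data set's own energies of the saddle point and of that side.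

How high is the climb? The calculation gives a barrier of 52.1 kcal/mol in electronic energy at B3LYP-D3/TZVP in the gas phase (above the reactant as the data set optimised it on its own). On the barrier: the blind forecast of 35.0 kcal/mol for the barrier in electronic energy at B3LYP-D3/TZVP in the gas phase (above the reactant as the data set optimised it on its own) came out 17.1 kcal/mol too low. How do the two sides compare? The calculation gives a reaction energy in electronic energy at B3LYP-D3/TZVP in the gas phase (between the molecules of the two sides, each as the data set optimised it on its own) that comes to -31.3 kcal/mol. And the way back? For the back reaction the calculation gives a reverse barrier of 83.3 kcal/mol in electronic energy at B3LYP-D3/TZVP in the gas phase (above the product as the data set optimised it on its own).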